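Let us put the step on the board: `[C@@H]1(n2c(/[CH:9]=[CH:2]/C(=O)c3ccccc3)nc3c2ncnc3N)O[C@H](CO)[C@H]([C@H]1O)O.[CH:3]1C[CH:6]=[CH:8][CH:7]=1>>c1ccc(C([C@H:2]2[C@@H:9]([C@@H:6]3[CH:8]=[CH:7][C@H:3]2C3)c2n([C@@H]3O[C@@H]([C@@H](O)[C@H]3O)CO)c3c(c(ncn3)N)n2)=O)cc1`. We begin with what hangs on the reacting atoms. C9 carries one hydrogen and the purine, joined through the ring carbon that lies between two ring nitrogens. One of those nitrogens bears the sugar ring, and the amino group sits on the other ring of the purine. C2 carries one hydrogen and the carbonyl group with its phenyl ring. In the cyclopentadiene, C6 and C3 are the outer carbons of the diene unit, linked to each other through the methylene carbon, and C8 and C7 are the inner pair.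

Now the changes in bonding. C9-C6 forms, and C2-C3 forms. C9-C2 becomes a single bond, as do C6-C8 and C7-C3, and C8-C7 becomes a double bond. Read left to right, the step is a Diels-Alder reaction. Behind energies and coordinates stands a neural network potential named OrbMol v2. The potential was built to copy ωB97M-V with def2-TZVPD. Geometries and energies both carry a correction from a small network trained on related steps at the potential's target DFT level.

So the alkene has a purine on one carbon and a carbonyl group on the other. Which of the new bonds, C9-C6 or C2-C3, is the tighter at the saddle point? C9-C6 in the transition state, 2.21 Å, and C2-C3, 2.21 Å, are about the same. For comparison, we write beside them a C9-C6 distance of 1.57 Å at the product end of the path and a C2-C3 distance of 1.57 Å at the end of the path.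

Distances are one measure, and bond orders are another. A note for the board: the charges and the Wiberg bond orders stem from GFN2-xTB. For the new bonds, the computed structure has C9-C6 with a bond order of 0.31 at the saddle point and C2-C3 with a bond order of 0.31. What about the bonds within each partner? On the substrate we find C9-C2 with a bond order of 1.41. On the cyclopentadiene we find C6-C8 with a bond order of 1.45, C8-C7 with a bond order of 1.41 and C7-C3 with a bond order of 1.45.

Which partner gives electrons? The cyclopentadiene has given up electron density at the saddle point, and the substrate has taken up electron density at the saddle point.

Now the energies: counting starts at the complex of both partners, in gas-phase electronic energy. How high is the climb? The computation returns a barrier that comes to 15.9 kcal/mol. And where does the step finish? The calculation puts there a -23.7 kcal/mol reaction energy from one end of the path to the other. The barrier counts from one conformer and arrangement of the partners, and a lower one is not ruled out. The carbonyl group on the alkene lies away from the diene (exo), and the other approach is not told here.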